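`C[C:4]1=[CH:9][N:1](N)CO1`

The bonds in question are N1-C4 and C4-C9, labelled in the reaction `C[C:4]1=[CH:9][N:1](N)CO1>>C[C@:4]12OC[N@@+:1]1(N)[CH-:9]2`. A carbon-nitrogen bond forms and a carbon-carbon double bond becomes a single bond: this pattern the step shares with the other members of its class, steps that start from one molecule, all from a public data set, all recomputed alike. Membership goes by the changing bonds and by which of them share an atom, not by what else the molecule bears; the largest member has 10 non-hydrogen atoms. The reactant is a five-membered ring of C4, C9, N1, a methylene carbon and an oxygen atom, and its one double bond is C4-C9. Besides that double bond, C4 carries a methyl group and the ring oxygen. C9 carries one hydrogen and is bonded to N1. N1 is a neutral nitrogen with three substituents: C9, the ring methylene and an amino group. N1 and C4 stand across the ring from each other, with C9 between them on one side and the methylene and the oxygen on the other. In the step, N1-C4 forms across the ring and C4-C9 drops to a single bond. The new bond closes a three-membered ring of N1, C4 and C9 and a four-membered ring of N1, C4, the oxygen and the methylene carbon, and the two rings share N1-C4. In the product, C4 bears the methyl group, the oxygen, N1 and C9, N1 carries a formal positive charge, and C9 bears one hydrogen and a formal negative charge. The molecule is neutral overall, and the drawing assigns defined configurations at C4 and N1. Geometries from B3LYP-D3(BJ)/def2-SVP; on them electronic energies in the gas phase, barriers from the minimum at the reactant end of the path. From B3LYP/def2-SVP to B3LYP-D3(BJ)/def2-SVP this step's barrier goes from 81.1 kcal/mol to 81.0 kcal/mol: by -0.1 kcal/mol. The class's own record, 96 steps computed alike: a median move of -0.4 kcal/mol, eight of ten from -1.3 kcal/mol to +0.4 kcal/mol: this step lies inside that span. In the median the class hardly moves, by -0.4 kcal/mol: what matters is the allowance; for a next step computed alike expect the barrier at B3LYP-D3(BJ)/def2-SVP within 0.9 kcal/mol of its barrier at B3LYP/def2-SVP plus the class's median: in the class itself that held for eight of ten or more of the steps. If nothing is added, this step's barrier at B3LYP/def2-SVP is 0.1 kcal/mol off the one at B3LYP-D3(BJ)/def2-SVP; the sum with the median, 80.7 kcal/mol, is 0.3 kcal/mol off, within the allowance; for this one step adding the median widens the miss. This step is one of the 96 steps counted.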